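`CC(=O)O[C@H:4]1[CH:2]=[N:6][CH2:5]1`

An acetoxy group sits on the ring carbon C4 in `CC(=O)O[C@H:4]1[CH:2]=[N:6][CH2:5]1>>CC(=O)O/[CH:4]=[CH:2]/[N:6]=[CH2:5]`. The ring on the left has four atoms, one of them a nitrogen, and it holds one double bond. C4 carries the acetoxy group through its oxygen, along with one hydrogen. Its neighbour C2 is the carbon of the double bond to N6, and its other neighbour C5 is a methylene carbon that is also bonded to N6.

Across the arrow, C4-C5 breaks. C4-C2 rises to a double bond, N6-C5 rises to a double bond, and C2-N6 drops to a single bond. The open chain on the right keeps the acetoxy group on C4.

The step drawn here, read from left to right, is a four-electron ring opening of a 1-azetine.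

How high is the saddle point of this step, and which number deserves to be called its barrier? Any answer needs a convention: barriers are counted from the reactant at its lowest located minimum; unless something else is named they are given in electronic energy, in the gas phase, at ωB97M-V/def2-TZVP//B3LYP-D3(BJ)/def2-SVP. On that footing the calculation arrives at a barrier of 32.0 kcal/mol in electronic energy above the reactant at its lowest located minimum at ωB97M-V/def2-TZVP//B3LYP-D3(BJ)/def2-SVP in the gas phase.

What happens once the vibrations enter? The step then shows a barrier of 30.3 kcal/mol in electronic energy with zero-point energy above the reactant at its lowest located minimum at ωB97M-V/def2-TZVP//B3LYP-D3(BJ)/def2-SVP in the gas phase. Next comes a barrier of 30.2 kcal/mol in enthalpy above the reactant at its lowest located minimum at ωB97M-V/def2-TZVP//B3LYP-D3(BJ)/def2-SVP in the gas phase.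

The next quantity is the one that enters the rate constant of a step: the work, at fixed temperature and pressure, of carrying the reactant up to the saddle point. Here the calculation places it at a barrier of 30.3 kcal/mol in free energy (harmonic, 1 atm) above the reactant at its lowest located minimum at ωB97M-V/def2-TZVP//B3LYP-D3(BJ)/def2-SVP in the gas phase. Going from electronic energy to free energy (harmonic, 1 atm) at B3LYP-D3(BJ)/def2-SVP in the gas phase lowers the barrier, counted from the reactant at its lowest located minimum, by 1.6 kcal/mol.

Does the choice of standard state or the handling of the low modes move this figure? Another standard state gives a barrier of 30.3 kcal/mol in free energy (harmonic, 1 M) above the reactant at its lowest located minimum at ωB97M-V/def2-TZVP//B3LYP-D3(BJ)/def2-SVP in the gas phase. Another treatment of the low modes gives a barrier of 30.3 kcal/mol in free energy (low modes after Grimme, 1 atm) above the reactant at its lowest located minimum at ωB97M-V/def2-TZVP//B3LYP-D3(BJ)/def2-SVP in the gas phase. With both changes made, the step has a barrier of 30.3 kcal/mol in free energy (low modes after Grimme, 1 M) above the reactant at its lowest located minimum at ωB97M-V/def2-TZVP//B3LYP-D3(BJ)/def2-SVP in the gas phase.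

What do other functionals and basis sets make of the same structures? Keeping the structures of the saddle point and of the minima on both sides as B3LYP-D3(BJ)/def2-SVP gave them, the barrier in electronic energy above the reactant at its lowest located minimum in the gas phase is 27.9 kcal/mol at B3LYP-D3(BJ)/def2-SVP, 28.8 kcal/mol at B3LYP-D3(BJ)/6-31G(d), 30.5 kcal/mol at PBE0-D3(BJ)/def2-SVP, 33.0 kcal/mol at ωB97X-D/def2-SVP and 32.0 kcal/mol at ωB97M-V/def2-TZVP. Set against the geometry's own level, in electronic energy in the gas phase, the change from B3LYP-D3(BJ)/def2-SVP to B3LYP-D3(BJ)/6-31G(d)//B3LYP-D3(BJ)/def2-SVP moves the barrier, counted from the reactant at its lowest located minimum, by 0.9 kcal/mol, which counts as about the same. Likewise, in electronic energy in the gas phase, the change from B3LYP-D3(BJ)/def2-SVP to PBE0-D3(BJ)/def2-SVP//B3LYP-D3(BJ)/def2-SVP raises the barrier, counted from the reactant at its lowest located minimum, by 2.6 kcal/mol. The remaining comparison is this one: in electronic energy in the gas phase, the change from B3LYP-D3(BJ)/def2-SVP to ωB97X-D/def2-SVP//B3LYP-D3(BJ)/def2-SVP raises the barrier, counted from the reactant at its lowest located minimum, by 5.1 kcal/mol.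

What does a surrounding continuum do to the saddle point? Two models were applied for each of two solvents. For the first solvent, going from the gas phase to a conductor-like polarizable continuum model of acetonitrile at B3LYP-D3(BJ)/def2-SVP, in electronic energy, moves the barrier, counted from the reactant at its lowest located minimum, by 0.5 kcal/mol, which counts as about the same. In the second model, going from the gas phase to the SMD (solvation model based on density) continuum model of acetonitrile at B3LYP-D3(BJ)/def2-SVP, in electronic energy, raises the barrier, counted from the reactant at its lowest located minimum, by 1.5 kcal/mol. For the other solvent, going from the gas phase to a conductor-like polarizable continuum model of toluene at B3LYP-D3(BJ)/def2-SVP, in electronic energy, moves the barrier, counted from the reactant at its lowest located minimum, by 0.3 kcal/mol, which counts as about the same. Again with the second model, going from the gas phase to the SMD (solvation model based on density) continuum model of toluene at B3LYP-D3(BJ)/def2-SVP, in electronic energy, raises the barrier, counted from the reactant at its lowest located minimum, by 1.1 kcal/mol.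

Where does the step lead, once the ring is open? The ring opening has a reaction energy of -2.0 kcal/mol in electronic energy between the minima at the two ends of the path at ωB97M-V/def2-TZVP//B3LYP-D3(BJ)/def2-SVP in the gas phase. It also shows a reaction energy of -8.0 kcal/mol in electronic energy between the minima at the two ends of the path at B3LYP-D3(BJ)/def2-SVP in the gas phase.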